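In `C/[N:7]=[N+:8](\C)[N-:4]C(=O)CC#N.Cl[C:6]#[CH:9]>>C[N:7]1[N:8](C)[N:4](C(=O)CC#N)[CH:9]=[C:6]1Cl`, methyl groups sit on N7 and N8 and an acyl group sits on N4, while C6 carries a chlorine atom and C9 a hydrogen atom. As drawn, from left to right, this step is a 1,3-dipolar cycloaddition of an azimine to an alkyne. The azimine, `C/[N:7]=[N+:8](\C)[N-:4]C(=O)CC#N`, is an open chain of three nitrogen atoms, with N8 as the middle atom and N7 and N4 as the ends. N7 is joined to N8 by a double bond, and N8 is joined to N4 by a single bond. As drawn, N8 bears a formal positive charge and N4 a formal negative charge, and the molecule as a whole is neutral. The acyl group on N4 begins with a carbonyl carbon; that carbon is joined to a methylene group, and the methylene group carries a cyano group. The carbonyl and cyano groups are drawn unchanged on both sides of the arrow. The alkyne, `[CH:9]#[C:6]Cl`, consists of C6 and C9 joined by a triple bond. Two bonds form, and each joins an end of the nitrogen chain to an end of the alkyne: the new bond N7-C6 forms at the chlorine-bearing carbon, and the new bond N4-C9 forms at the hydrogen-bearing carbon. No bond breaks as drawn. N7-N8 drops to a single bond, C6-C9 drops to a double bond, and N8-N4 is drawn as a single bond on both sides. The product, `C[N:7]1[C:6](Cl)=[CH:9][N:4](C(=O)CC#N)[N:8]1C`, holds a new ring of five atoms, three nitrogen and two carbon, and its drawing carries no formal charges: N7, N8 and N4 each now bear three single bonds, and the chlorine atom and the hydrogen atom now stand on the two carbons of a ring double bond. Counted from the separated molecules; in this class two molecules meet at the saddle point; all at B3LYP-D3(BJ)/def2-SVP, geometries and harmonic frequencies too, as ideal gases at 298.15 K and 1 atm each. From electronic to Gibbs free energy a barrier adds three changes: zero-point energy, thermal enthalpy, and entropy times minus the temperature. A correction of +11.9 kcal/mol leads from 5.9 kcal/mol in electronic energy to 17.8 kcal/mol in free energy. By itself the entropy term is +11.7 kcal/mol: two molecules that moved freely are one unit at the saddle point, and that motion is now vibration. In the 338 reactions counted for this class the median correction is +13.7 kcal/mol, four in five from +12.1 kcal/mol to +14.7 kcal/mol; here it lies under that range. Among these reactions a correction of +13.7 kcal/mol brought the electronic barrier to the one in free energy, within a margin of 1.6 kcal/mol, in at least four cases in five. This reaction's own sum, 19.6 kcal/mol, misses the computed 17.8 kcal/mol by 1.8 kcal/mol: outside the margin.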